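At the reactant end of the path no bond has started to change, and the molecule is an open chain. The labelled reaction is `COC(=O)Oc1ccc(/[N:9]=[C:5](\C)[N:6]=[N+:4]=[N-:3])cc1>>COC(=O)Oc1ccc(-[n:9]2[c:5](C)[n:6][n:4][n:3]2)cc1`. As drawn, from left to right, this step is an azide-tetrazole ring closure.

Read the reactant along its chain. A benzene ring carries a methyl carbonate group at one position and N9 at the position para to it. N9 is double-bonded to C5, and C5 bears a methyl group and N6. From N6 the azide chain runs on through N4 to N3, its terminal atom. N4 carries the formal positive charge and N3 the formal negative charge. The two ends of this chain, N9 and N3, are unbonded in the reactant and bonded in the product, so N9-N3 forms and closes the ring. The product has a five-membered ring of four nitrogens and one carbon. In that ring C5 stands between N9 and N6 and still bears its methyl group, while N9 still bears the benzene ring and N3 is bonded to N4 and N9.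

The bond orders are of Wiberg's kind, in the IAO basis. By that measure further bonds change: the order of C5-N6 goes up, and the orders of N9-C5 and N4-N3 go down. In the drawing, with the tetrazole read in its Kekulé form, N4-N3 is a double bond on both sides, while N6-N4 drops from double to single. The methyl carbonate group stands outside these changes. What remains open is where the transition state lies, how high it stands and in how many stages these bonds change.

The level is B3LYP-D3(BJ)/def2-SVP in the gas phase and the energies are given in electronic energy, unless something else is named; a barrier is counted from the minimum at the reactant end of the path. The pair to watch on the way up is N9 and N3, the atoms of the new bond: at 25% of the stretch of the path in which the bonds change the electronic energy at B3LYP-D3(BJ)/def2-SVP in the gas phase is 13.8 kcal/mol above the minimum at the reactant end of the path, with N9-N3 at 2.25 Å (bond order 0.25).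

Where does the transition state lie? The transition state lies at 33% of the stretch of the path in which the bonds change. Judged by how far the bond changes have come, the transition state is early.

How high does it stand? The calculation gives a barrier in electronic energy above the minimum at the reactant end of the path at B3LYP-D3(BJ)/def2-SVP in the gas phase that comes to 14.1 kcal/mol. Beside it stands a barrier in electronic energy above the minimum at the reactant end of the path at ωB97M-V/def2-TZVP//B3LYP-D3(BJ)/def2-SVP in the gas phase that comes to 15.0 kcal/mol.

In how many stages do the bonds change? Along the path the bonds change in one stage.

And at what place on the stretch has the new bond between N9 and N3 come to the midpoint of its change? N9-N3 reaches half of its change at 58% of the stretch of the path in which the bonds change.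

Turn once more to N9 and N3: at 99% of the stretch of the path in which the bonds change the electronic energy at B3LYP-D3(BJ)/def2-SVP in the gas phase is 6.2 kcal/mol below the minimum at the reactant end of the path, with N9-N3 at 1.43 Å (bond order 1.11).

At 99% of that stretch the path is not yet at its end: the energy there lies 5.7 kcal/mol above the minimum at the product end of the path. The step has a reaction energy of -11.9 kcal/mol in electronic energy between the minima at the two ends of the path at B3LYP-D3(BJ)/def2-SVP in the gas phase.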